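`O=[C:1]=[CH:2]F.CC(C)(C)OC[CH:8]=[O:6]>>CC(C)(C)OC[C@H:8]1[C@H:2](F)[C:1](=O)[O:6]1`

`O=[C:1]=[CH:2]Cl.CC(C)(C)OC[CH:8]=[O:6]>>CC(C)(C)OC[C@H:8]1[C@H:2](Cl)[C:1](=O)[O:6]1`

The two reactions drawn here belong to one class: read from left to right, each is a [2+2] cycloaddition of a ketene with a carbonyl compound to a beta-lactone.

The single change: the fluoro member has a fluorine atom on C2 of the ketene, and the chloro member has a chlorine atom on that carbon. This halogen is the varied group, and it stands directly on a reacting atom. The two ketenes are fluoroketene and chloroketene. In each, C1 is the middle carbon, double-bonded to C2 on one side and to an oxygen on the other, and C2 also bears one hydrogen. The partner in both members is one aldehyde, tert-butoxyacetaldehyde: C8 is the carbonyl carbon, O6 its oxygen, and C8 bears one hydrogen and a methylene that leads through an ether oxygen to the tert-butyl group. Two bonds form, C2-C8 and C1-O6. C2-C1 drops to a single bond, and C8-O6 drops to a single bond; neither is lost. Each product is a lactone with a four-membered ring. Its ring runs C1, C2, C8, O6 and closes back on C1. C1 keeps its outer oxygen as the lactone carbonyl, C2 holds the halogen and a hydrogen, and C8 holds the tert-butoxymethyl side chain and a hydrogen.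

No lower barrier is named where the two lie within 1.0 kcal/mol; both levels are asked on one set of geometries, optimised at B3LYP-D3(BJ)/def2-SVP; the kind of energy and the medium stay the same throughout: electronic energy, in the gas phase; the zero of both barriers is the separated molecules.

The fluoro member comes to a barrier of 7.3 kcal/mol at B3LYP-D3(BJ)/def2-SVP, the chloro member to one of 11.6 kcal/mol; between the two lies a gap of 4.3 kcal/mol, the fluoro member being the lower.

At B3LYP-D3(BJ)/def2-TZVP the calculation gives 9.5 kcal/mol for the fluoro member and 14.4 kcal/mol for the chloro member; the gap is 4.9 kcal/mol, and the lower barrier is the fluoro member's.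

The fluoro member's barrier moves by +2.2 kcal/mol from B3LYP-D3(BJ)/def2-SVP to B3LYP-D3(BJ)/def2-TZVP, the chloro member's by +2.8 kcal/mol; taken as the chloro member's barrier less the fluoro member's, the gap is +4.3 kcal/mol at B3LYP-D3(BJ)/def2-SVP and +4.9 kcal/mol at B3LYP-D3(BJ)/def2-TZVP, a move of 0.6 kcal/mol.

Across 461 counted pairs of 357 reactions in this class, by size, the median move is 2.8 kcal/mol for a barrier and 0.4 kcal/mol for a gap, and eight gaps of ten move by 0.8 kcal/mol or less; of the 338 pairs whose gap is called at B3LYP-D3(BJ)/def2-SVP, the order is kept at B3LYP-D3(BJ)/def2-TZVP by 323, turned round by none and too close to call for 15; this pair is one of those counted.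

If a further pair of this class is in question, the gap at B3LYP-D3(BJ)/def2-SVP carries over to B3LYP-D3(BJ)/def2-TZVP as it is, within 0.8 kcal/mol in eight cases of ten; against a gap's 0.4 kcal/mol, a barrier's own median move is 2.8 kcal/mol: twice as much or more; the 0.8 kcal/mol comes from the spread of the gaps' moves and holds nothing of the error of either level.

The gap of this pair moves by 0.6 kcal/mol, which lies within the 0.8 kcal/mol of eight in ten; the pair's order holds: the fluoro member has the lower barrier at B3LYP-D3(BJ)/def2-SVP and at B3LYP-D3(BJ)/def2-TZVP.

How often such an estimate holds was counted on some computed cases of the class; for further cases it may hold less often.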